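`C[C:4](C)(/[CH:6]=[CH:5]/c1ccc(C(F)(F)F)cc1)[O:3][C:1]#[N:7]`

I start with a ring of six atoms: C1, O3, C4, C6, C5 and N7. The step as drawn is `C[C:4](C)(/[CH:6]=[CH:5]/c1ccc(C(F)(F)F)cc1)[O:3][C:1]#[N:7]>>C[C:4](C)=[CH:6][C@H:5](c1ccc(C(F)(F)F)cc1)[N:7]=[C:1]=[O:3]`. As drawn, from left to right, this step is a [3,3]-sigmatropic rearrangement of an allylic cyanate or thiocyanate to an isocyanate or isothiocyanate.

I read the left side. O3 carries C4 on one hand and C1 on the other. C1 is joined to N7 by a triple bond. C4 bears two methyl groups and C6. C6 is double-bonded to C5, and C5 carries the aryl ring with its trifluoromethyl group. Now the right side. N7-C5 forms. O3-C4 breaks. C1-O3 rises to a double bond. C4-C6 rises to a double bond. C6-C5 drops to a single bond. N7-C1 is triple on the left and double on the right.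

That settles the bonds. Now my questions. How high is the saddle point between these two ends? What happens to that height when I change the kind of energy I count in? Where does the step end up?

I need a convention now. The setting, unless another is named: electronic energy, ωB97M-V/def2-TZVP//B3LYP-D3(BJ)/def2-SVP, the gas phase, with a barrier measured from the minimum at the reactant end of the path.

I begin from the bare electronic energy. The calculation gives a 15.3 kcal/mol barrier in electronic energy above the minimum at the reactant end of the path at ωB97M-V/def2-TZVP//B3LYP-D3(BJ)/def2-SVP in the gas phase.

Zero-point energy is the vibrational energy that a molecule keeps even in its lowest quantum state. With that term in place, I get a 14.1 kcal/mol barrier in electronic energy with zero-point energy above the minimum at the reactant end of the path at ωB97M-V/def2-TZVP//B3LYP-D3(BJ)/def2-SVP in the gas phase. The barrier, counted from the minimum at the reactant end of the path, falls by 1.2 kcal/mol when electronic energy with zero-point energy takes the place of electronic energy at B3LYP-D3(BJ)/def2-SVP in the gas phase.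

Enthalpy is the next rung. The climb now comes out as a 14.0 kcal/mol barrier in enthalpy above the minimum at the reactant end of the path at ωB97M-V/def2-TZVP//B3LYP-D3(BJ)/def2-SVP in the gas phase. The barrier, counted from the minimum at the reactant end of the path, falls by 1.3 kcal/mol when enthalpy takes the place of electronic energy at B3LYP-D3(BJ)/def2-SVP in the gas phase.

Free energy comes next, harmonic for now. I read a 15.3 kcal/mol barrier in free energy (harmonic, 1 atm) above the minimum at the reactant end of the path at ωB97M-V/def2-TZVP//B3LYP-D3(BJ)/def2-SVP in the gas phase. The barrier, counted from the minimum at the reactant end of the path, moves by 0.0 kcal/mol when free energy (harmonic, 1 atm) takes the place of electronic energy at B3LYP-D3(BJ)/def2-SVP in the gas phase: the two values count as about the same.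

I change the standard state and keep the harmonic treatment. That leaves me with a 15.3 kcal/mol barrier in free energy (harmonic, 1 M) above the minimum at the reactant end of the path at ωB97M-V/def2-TZVP//B3LYP-D3(BJ)/def2-SVP in the gas phase. The barrier, counted from the minimum at the reactant end of the path, moves by 0.0 kcal/mol when free energy (harmonic, 1 M) takes the place of electronic energy at B3LYP-D3(BJ)/def2-SVP in the gas phase: the two values count as about the same.

Now the low modes get their own treatment. I go back to the earlier standard state for this. The calculation has a 14.6 kcal/mol barrier in free energy (low modes after Grimme, 1 atm) above the minimum at the reactant end of the path at ωB97M-V/def2-TZVP//B3LYP-D3(BJ)/def2-SVP in the gas phase. The barrier, counted from the minimum at the reactant end of the path, moves by 0.7 kcal/mol when free energy (low modes after Grimme, 1 atm) takes the place of electronic energy at B3LYP-D3(BJ)/def2-SVP in the gas phase: the two values count as about the same.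

One rung remains, with the standard state changed once again. I land on a 14.6 kcal/mol barrier in free energy (low modes after Grimme, 1 M) above the minimum at the reactant end of the path at ωB97M-V/def2-TZVP//B3LYP-D3(BJ)/def2-SVP in the gas phase. The barrier, counted from the minimum at the reactant end of the path, moves by 0.7 kcal/mol when free energy (low modes after Grimme, 1 M) takes the place of electronic energy at B3LYP-D3(BJ)/def2-SVP in the gas phase: the two values count as about the same.

Now the other end of the path. The step ends on a reaction energy that comes to -21.1 kcal/mol in electronic energy between the minima at the two ends of the path at ωB97M-V/def2-TZVP//B3LYP-D3(BJ)/def2-SVP in the gas phase. The calculation also carries a reaction energy that comes to -24.8 kcal/mol in electronic energy between the minima at the two ends of the path at B3LYP-D3(BJ)/def2-SVP in the gas phase.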